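Before any energy, what do the drawn structures settle? In `C[CH:11](C)[CH2:6][NH2:2]`, C11 carries two methyl groups and is joined to the methylene carbon C6, and C6 carries the amino nitrogen N2, which holds H2. In `[CH2:1]=[N:3][NH:7]N`, N3 carries the methylene end C1 through a double bond and is joined to N7, and N7 holds H7 and an amino group. What has to change to reach `C[CH2:11]C`, `[CH2:6]=[NH:2]` and `[CH2-:1][NH:3][N:7]=[NH2+]`? Two bonds form, H2-N3 and C11-H7. Three break: N2-H2, C11-C6 and N7-H7. C6-N2 rises to a double bond, as does the bond from N7 to the terminal nitrogen, and C1-N3 drops to a single bond. The last of the three products is drawn with a positive charge on its terminal nitrogen and a negative charge on C1.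

All these changes belong to one step with one saddle point. That saddle point and the minima on both sides were optimised at B3LYP-D3(BJ)/def2-SVP, and every other level is a single point on those geometries. The level is B3LYP-D3(BJ)/def2-SVP in the gas phase and the energies are given in electronic energy, unless something else is named; a barrier is counted from the separated molecules. What has to be known first? How high is the barrier at the geometry's own level, and what does the reaction energy come to there? The calculation finds a 63.4 kcal/mol barrier in electronic energy above the separated molecules at B3LYP-D3(BJ)/def2-SVP in the gas phase. For the reaction energy, it has a reaction energy in electronic energy between the separate, relaxed molecules of the two sides at B3LYP-D3(BJ)/def2-SVP in the gas phase that comes to 39.7 kcal/mol.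

Does that barrier belong to the step alone, or to the level as well? A second level is the next thing to ask. This single point yields a 69.8 kcal/mol barrier in electronic energy above the separated molecules at B3LYP/def2-SVP//B3LYP-D3(BJ)/def2-SVP in the gas phase. Beside it stands a reaction energy in electronic energy between the separate, relaxed molecules of the two sides at B3LYP/def2-SVP//B3LYP-D3(BJ)/def2-SVP in the gas phase that comes to 35.4 kcal/mol. How large is the shift in the barrier? In electronic energy in the gas phase, the change from B3LYP-D3(BJ)/def2-SVP to B3LYP/def2-SVP//B3LYP-D3(BJ)/def2-SVP raises the barrier, counted from the separated molecules, by 6.3 kcal/mol.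

What does a third level give on those same geometries? Its single point yields a 76.2 kcal/mol barrier in electronic energy above the separated molecules at ωB97M-V/def2-TZVP//B3LYP-D3(BJ)/def2-SVP in the gas phase. With it comes a reaction energy in electronic energy between the separate, relaxed molecules of the two sides at ωB97M-V/def2-TZVP//B3LYP-D3(BJ)/def2-SVP in the gas phase that comes to 41.8 kcal/mol. And the shift against the geometry's own level? In electronic energy in the gas phase, the change from B3LYP-D3(BJ)/def2-SVP to ωB97M-V/def2-TZVP//B3LYP-D3(BJ)/def2-SVP raises the barrier, counted from the separated molecules, by 12.8 kcal/mol.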